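Here is the step on the board: `[CH2:8]=[S+:6][O-:3].C/[CH:5]=[CH:2]\CO>>C[C@H:5]1[CH2:8][S:6][O:3][C@H:2]1CO`. Let us read the groups on the reacting atoms. On the alkene, C5 carries a methyl group and C2 carries a hydroxymethyl group, and each of these two carbons also keeps one hydrogen. On the other molecule, C8 is a methylene end, S6 stands in the middle with a formal positive charge, and O3 sits at the other end with a formal negative charge.

Now the drawing tells us what must change. Two bonds form, C8-C5 and O3-C2, and the five-membered ring of the product closes through C5, C8, S6, O3 and C2. C5-C2 drops to a single bond, and C8-S6 drops to a single bond.

The step drawn here, read from left to right, is a 1,3-dipolar cycloaddition of a sulfine (a thiocarbonyl oxide) to an alkene.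

The saddle point and the minima on both sides are optimised at B3LYP-D3(BJ)/def2-SVP in gas phase, and every other level here is a single point on those geometries. At the saddle point the reacting atoms form a ring of five atoms, and the shape is endo, with the methyl group as the reference. So what do we want to know? How high is this one saddle point at each level? How far apart do the levels put it? What does each level give for the whole step? And how does the barrier read when we count from the complex of the two partners?

Unless the sentence names something else, read every energy as electronic energy at B3LYP-D3(BJ)/def2-SVP in the gas phase and every barrier as measured from the separated molecules. We take the shifts before the barriers themselves. Keeping the basis set, from B3LYP-D3(BJ)/def2-SVP to B3LYP/def2-SVP//B3LYP-D3(BJ)/def2-SVP the barrier, counted from the separated molecules, rises by 8.3 kcal/mol; both barriers are in electronic energy in the gas phase. For the third level of the set, from B3LYP-D3(BJ)/def2-SVP to M06-2X/6-31G(d)//B3LYP-D3(BJ)/def2-SVP the barrier, counted from the separated molecules, rises by 2.9 kcal/mol; both barriers are in electronic energy in the gas phase.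

And the barriers themselves? One set of structures, the saddle point and the minima on both sides as optimised at B3LYP-D3(BJ)/def2-SVP, gives a barrier in electronic energy above the separated molecules in the gas phase of 1.7 kcal/mol at B3LYP-D3(BJ)/def2-SVP, 10.0 kcal/mol at B3LYP/def2-SVP and 4.6 kcal/mol at M06-2X/6-31G(d).

Now we look at the whole step, with the ring closed on the right-hand side of the board. For the geometry's own level, the calculation gives a -50.6 kcal/mol reaction energy at B3LYP-D3(BJ)/def2-SVP in the gas phase, in electronic energy, between the separate, relaxed molecules of the two sides. Next to it we write a -43.0 kcal/mol reaction energy at B3LYP/def2-SVP//B3LYP-D3(BJ)/def2-SVP in the gas phase, in electronic energy, between the separate, relaxed molecules of the two sides. Beside that goes a -59.1 kcal/mol reaction energy at M06-2X/6-31G(d)//B3LYP-D3(BJ)/def2-SVP in the gas phase, in electronic energy, between the separate, relaxed molecules of the two sides.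

That leaves the starting point of the count. The path also holds a complex of the two partners, and from it we have a 16.4 kcal/mol barrier at B3LYP-D3(BJ)/def2-SVP in the gas phase, in electronic energy, above the complex of the two partners. Counted from the complex of the two partners the barrier in electronic energy at B3LYP-D3(BJ)/def2-SVP in the gas phase is 14.7 kcal/mol higher than counted from the separated molecules. The depth of the complex is no sharp number here: in a double-zeta basis close partners borrow each other's basis functions, and that lowers both the complex and the transition state by a few kcal/mol against the separated molecules. Outside that comparison, ωB97M-V/def2-TZVP, which benchmarks usually find more accurate, gives this step a barrier of 13.4 kcal/mol above the separated molecules and a reaction energy of -41.1 kcal/mol on the same geometries.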